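`C/[N:8]=[NH+:4]/[C-:1](C)O.[CH:2]#[CH:5]`

Two new bonds have to be made: C1-C2 forms and N8-C5 forms. Nothing drawn has to break outright. The three-atom unit C1, N4, N8 of `C/[N:8]=[NH+:4]/[C-:1](C)O` carries a formal negative charge on C1 and a formal positive charge on N4. C1 also bears a methyl group and a hydroxyl group, and N8 bears a methyl group. The partner is `[CH:2]#[CH:5]`, whose two carbons are C2 and C5. When both new bonds are in place a five-membered ring has closed, `C[N:8]1[CH:5]=[CH:2][C:1](C)(O)[NH:4]1`, and the formal charges are gone. Within that ring C5-C2 drops to a double bond and N8-N4 drops to a single bond.

The saddle point and the minima on both sides of it were optimised at B3LYP-D3(BJ)/def2-SVP; the two further levels are single points on those structures. A barrier quoted for a step like this always belongs to some level. How high is the barrier for this ring closure? What does each of the other two levels do to that number?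

Before any energy, the convention: what follows is electronic energy at B3LYP-D3(BJ)/def2-SVP in the gas phase wherever nothing else is named, with each barrier counted from the separated molecules.

The shifts are told ahead of the barriers. For the same method with its extra term left off, the calculation finds that going from B3LYP-D3(BJ)/def2-SVP to B3LYP/def2-SVP//B3LYP-D3(BJ)/def2-SVP, in electronic energy in the gas phase, raises the barrier, counted from the separated molecules, by 5.9 kcal/mol. For the remaining level, going from B3LYP-D3(BJ)/def2-SVP to ωB97M-V/def2-TZVP//B3LYP-D3(BJ)/def2-SVP, in electronic energy in the gas phase, raises the barrier, counted from the separated molecules, by 3.1 kcal/mol.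

Now the barriers themselves, in the same order. The geometry's own level gives a 0.8 kcal/mol barrier in electronic energy above the separated molecules at B3LYP-D3(BJ)/def2-SVP in the gas phase. Next comes a 6.7 kcal/mol barrier in electronic energy above the separated molecules at B3LYP/def2-SVP//B3LYP-D3(BJ)/def2-SVP in the gas phase. The closing entry is a 3.9 kcal/mol barrier in electronic energy above the separated molecules at ωB97M-V/def2-TZVP//B3LYP-D3(BJ)/def2-SVP in the gas phase.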